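Student: When people quote the barrier of this step, which number do they mean?

Tutor: Let us read the drawing first, and then take the numbers one at a time: `C[S:9][O:5][CH2:1][C:6]#[C:3]C1CCC1>>C[S@:9](=[O:5])[C:3](C1CCC1)=[C:6]=[CH2:1]`. S9 carries a methyl group and is bonded to O5, and O5 is bonded to the methylene carbon C1. C1 is joined to the alkyne carbon C6, and the cyclobutyl group sits on the other alkyne carbon, C3. The C3-S9 bond forms and the C1-O5 bond breaks. C6-C1 gains double-bond character, and O5-S9 gains double-bond character as well, while the C3-C6 triple bond drops to a double bond. The reacting atoms form a ring of five atoms at the transition state. The step drawn here, read from left to right, is a [2,3]-sigmatropic rearrangement of a propargylic sulfenate to an allenyl sulfoxide.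

From these structures one would expect a pericyclic shift through a compact ring. The forecaster reasoned that the carbon-oxygen bond of a sulfenate should be fairly weak. It reasoned that the soft lone pair on sulfur should help the new carbon-sulfur bond. The forecaster judged that the effects of the cyclobutyl group should roughly cancel. The forecaster thought that the sulfenate should be a high-energy group. It expected the strong sulfinyl linkage to outweigh the cost of the allene and leave the step clearly downhill.

Now we need a convention before any energy can mean anything. What follows is electronic energy at ωB97M-V/def2-TZVP on geometries from B3LYP-D3(BJ)/def2-SVP in the gas phase, with each barrier counted from the reactant at its lowest located minimum, wherever nothing else is named. We begin with the bare electronic energy, where the calculation arrives at a 22.9 kcal/mol barrier at ωB97M-V/def2-TZVP//B3LYP-D3(BJ)/def2-SVP in the gas phase, in electronic energy, above the reactant at its lowest located minimum. The blind forecast of 20.0 kcal/mol for the barrier in electronic energy above the reactant at its lowest located minimum at ωB97M-V/def2-TZVP//B3LYP-D3(BJ)/def2-SVP in the gas phase proved 2.9 kcal/mol too low.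

That is one number for the saddle point, and other kinds of energy give others. Zero-point energy is the vibrational energy that a molecule keeps even in its lowest state. Including it brings us to a 21.2 kcal/mol barrier at ωB97M-V/def2-TZVP//B3LYP-D3(BJ)/def2-SVP in the gas phase, in electronic energy with zero-point energy, above the reactant at its lowest located minimum. Enthalpy is the next kind, and there we find a 20.8 kcal/mol barrier at ωB97M-V/def2-TZVP//B3LYP-D3(BJ)/def2-SVP in the gas phase, in enthalpy, above the reactant at its lowest located minimum. Free energy comes after that, as a 23.4 kcal/mol barrier at ωB97M-V/def2-TZVP//B3LYP-D3(BJ)/def2-SVP in the gas phase, in free energy (harmonic, 1 atm), above the reactant at its lowest located minimum. A separate treatment of the low modes yields a 22.3 kcal/mol barrier at ωB97M-V/def2-TZVP//B3LYP-D3(BJ)/def2-SVP in the gas phase, in free energy (low modes after Grimme, 1 atm), above the reactant at its lowest located minimum. The change of standard state gives a 23.4 kcal/mol barrier at ωB97M-V/def2-TZVP//B3LYP-D3(BJ)/def2-SVP in the gas phase, in free energy (harmonic, 1 M), above the reactant at its lowest located minimum and a 22.3 kcal/mol barrier at ωB97M-V/def2-TZVP//B3LYP-D3(BJ)/def2-SVP in the gas phase, in free energy (low modes after Grimme, 1 M), above the reactant at its lowest located minimum.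

You should also ask where the count starts. The reactant here is one molecule, so there are no two partners to separate. The path has its own end, though, and that gives a second starting point. From there we have a 22.9 kcal/mol barrier at ωB97M-V/def2-TZVP//B3LYP-D3(BJ)/def2-SVP in the gas phase, in electronic energy, above the minimum at the reactant end of the path.

Where does the step lead? The path shows a -1.6 kcal/mol reaction energy at ωB97M-V/def2-TZVP//B3LYP-D3(BJ)/def2-SVP in the gas phase, in electronic energy, between the minima at the two ends of the path. The geometry method shows a 7.6 kcal/mol reaction energy at B3LYP-D3(BJ)/def2-SVP in the gas phase, in electronic energy, between the minima at the two ends of the path. The step has a -3.3 kcal/mol reaction energy at ωB97M-V/def2-TZVP//B3LYP-D3(BJ)/def2-SVP in the gas phase, in electronic energy, between the reactant and the product, each at its lowest located minimum. The blind forecast of -20.0 kcal/mol for the reaction energy in electronic energy between the reactant and the product, each at its lowest located minimum at ωB97M-V/def2-TZVP//B3LYP-D3(BJ)/def2-SVP in the gas phase proved 16.7 kcal/mol too low.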